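`C[C@H:4]1[O:9][CH:2]=[C:3]1Oc1ccccc1`

How long is O9-C4 at the point where the four-membered ring of this step gives way? The reaction as drawn is `C[C@H:4]1[O:9][CH:2]=[C:3]1Oc1ccccc1>>C/[CH:4]=[C:3](\Oc1ccccc1)[CH:2]=[O:9]`. As drawn, from left to right, this step is a four-electron ring opening of a 2H-oxete. The reactant `C[C@H:4]1[O:9][CH:2]=[C:3]1Oc1ccccc1` is a four-membered ring of one oxygen and three carbons. O9 is bonded to C2 and C4, and C2 and C3 share the double bond. C3 bears the phenoxy group, and C4 bears the methyl group and one hydrogen. In the product `C/[CH:4]=[C:3](/[CH:2]=[O:9])Oc1ccccc1` the ring is gone. O9-C4 breaks, O9-C2 rises to a double bond, C3-C4 rises to a double bond, and C2-C3 drops to a single bond. One bond breaks and none forms as drawn, yet all four of these bonds change.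

The bond orders are of Wiberg's kind, in the IAO basis and the charges are IAO charges, at B3LYP-D3(BJ)/def2-SVP. Do the three changes of order keep pace with the breaking of O9-C4, or does one of them stand apart? Does charge gather on O9 as that bond goes?

The optimised reactant has O9-C4 measuring 1.48 Å at the reactant end of the path, and the transition state has O9-C4 measuring 1.96 Å at the transition state. O9-C4 has made 43% of its change in bond order, with a bond order of 0.55 for O9-C4. The three other bonds stand at a bond order of 1.34 for O9-C2, a bond order of 1.17 for C3-C4 and a bond order of 1.50 for C2-C3. The transition state is central, and the path runs in one stage. Turning to charge, the reactant has -0.38 e on O9 at the reactant end of the path and 0.10 e on C4. The transition state has -0.42 e on O9 at the transition state and 0.08 e on C4.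

How high is the climb to this point? Barriers are counted from the minimum at the reactant end of the path; unless something else is named they are given in electronic energy, in the gas phase, at ωB97M-V/def2-TZVP//B3LYP-D3(BJ)/def2-SVP. The barrier in electronic energy above the minimum at the reactant end of the path in the gas phase, always with the saddle point and the minima on both sides as optimised at B3LYP-D3(BJ)/def2-SVP, comes to 23.4 kcal/mol at B3LYP-D3(BJ)/def2-SVP, 30.0 kcal/mol at M06-2X/6-31G(d), 25.7 kcal/mol at PBE0-D3(BJ)/def2-TZVP, 26.8 kcal/mol at ωB97X-D/def2-TZVP and 26.5 kcal/mol at ωB97M-V/def2-TZVP. Does a continuum medium move the height of that climb? Going from the gas phase to a conductor-like polarizable continuum model of acetonitrile at B3LYP-D3(BJ)/def2-SVP, in electronic energy, lowers the barrier, counted from the reactant at its lowest located minimum, by 1.1 kcal/mol. With the other model of the same medium, going from the gas phase to the SMD (solvation model based on density) continuum model of acetonitrile at B3LYP-D3(BJ)/def2-SVP, in electronic energy, moves the barrier, counted from the reactant at its lowest located minimum, by 0.8 kcal/mol, which counts as about the same. Where does the step end? The path closes at the product, with a reaction energy in electronic energy between the minima at the two ends of the path at ωB97M-V/def2-TZVP//B3LYP-D3(BJ)/def2-SVP in the gas phase that comes to -28.5 kcal/mol.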